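Let us start from what is on the board, the azide `C[N:5]=[N+:4]=[N-:1]` and the alkyne `COC(=O)C[C:8]#[C:7]C`. In the azide, N5 carries the methyl group, N1 is the bare terminal nitrogen and N4 stands between the two. In the alkyne, C8 carries the methylene arm with the ester group and C7 carries a methyl group. The two ends of the azide can meet the two ends of the triple bond in two ways, and that is the fork we want to look at.

Path 2 pairs the ends like this: `C[N:5]=[N+:4]=[N-:1].COC(=O)C[C:8]#[C:7]C>>COC(=O)C[c:8]1[n:5](C)[n:4][n:1][c:7]1C`. N5-C8 is a new bond there, and N1-C7 is the other new bond. Path 1 crosses the pairing: `C[N:5]=[N+:4]=[N-:1].COC(=O)C[C:8]#[C:7]C>>COC(=O)C[c:8]1[n:1][n:4][n:5](C)[c:7]1C`. Its new bonds are N5-C7 and N1-C8. Both paths start from the same two molecules and each makes two bonds, so the difference lies in which nitrogen goes to which carbon. Each product carries a five-membered ring of two carbons and three nitrogens. In `COC(=O)Cc1c(C)nnn1C`, the methyl-bearing nitrogen is bonded to the ring carbon with the ester arm; in `COC(=O)Cc1nnn(C)c1C`, it is bonded to the ring carbon with the methyl group.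

So we have some open questions. How far have the new bonds come at each transition state? Does one bond of a pair run ahead of its partner? How high is each barrier, counted from the same two molecules? And how do the two products compare in energy?

We need a word on what we mean by progress: bond orders are Wiberg bond orders in the IAO basis, at B3LYP-D3(BJ)/def2-SVP. At the transition state of either path the reacting atoms form a ring of five atoms. We walk along path 2 now: N5-C8 stands at 21% of its change in bond order at the transition state of path 2, while N1-C7 stands at 23% of its change in bond order. Has one of the pair come further? At the transition state of path 2, N1-C7 and N5-C8 are about equally far along. Now we cross to path 1 and ask the same things. N5-C7 stands at 18% of its change in bond order at the transition state of path 1, and N1-C8 stands at 21% of its change in bond order. And the pair on this path? N1-C8 and N5-C7 are about equally far along at the transition state of path 1.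

Where on the way from the two molecules to the product do these saddle points stand? The transition state is early in both paths, and the two paths are about the same in the mean share of their change in bond order that the two forming bonds have made and the synchronicity, all at the transition state.

The heights come next. Unless the sentence names something else, read every energy as electronic energy at ωB97M-V/def2-TZVP on geometries from B3LYP-D3(BJ)/def2-SVP in the gas phase and every barrier as measured from the separated molecules. With that convention on the board, we set the two paths side by side: the barrier in electronic energy above the separated molecules at ωB97M-V/def2-TZVP//B3LYP-D3(BJ)/def2-SVP in the gas phase on path 2, 19.2 kcal/mol, and that on path 1, 19.4 kcal/mol, are about the same. Stated as a gap, the barrier in electronic energy above the separated molecules at ωB97M-V/def2-TZVP//B3LYP-D3(BJ)/def2-SVP in the gas phase of path 1 and that of path 2 lie 0.2 kcal/mol apart, which counts as about the same. What do we write on the board for the fork? Path 2 and path 1 lie too close to name a winner.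

Now the two products, each set against the starting molecules. The reaction energy in electronic energy between the separate, relaxed molecules of the two sides at ωB97M-V/def2-TZVP//B3LYP-D3(BJ)/def2-SVP in the gas phase on path 1, -77.2 kcal/mol, is lower than that on path 2, -76.0 kcal/mol. How far do the two barriers hang on the method? The barrier in electronic energy above the separated molecules at B3LYP-D3(BJ)/def2-SVP in the gas phase on path 2, 12.8 kcal/mol, and that on path 1, 13.6 kcal/mol, are about the same.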